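Student: What does this diazo compound do with cyclopropene, and how high is the barrier to it?

Tutor: Begin with the drawing: `Clc1ccc([CH:6]=[N+:4]=[N-:1])cc1.C1[CH:5]=[CH:3]1>>Clc1ccc([C@H:6]2[N:4]=[N:1][C@@H:3]3C[C@H:5]23)cc1`. On the left, C6 carries one hydrogen and a para-chlorophenyl group, and it is double-bonded to N4. N4 bears the formal plus charge and is double-bonded in turn to N1, the end of the chain, which bears the formal minus charge and has no other neighbour. The aryl ring therefore sits directly on one end of the three-atom chain C6, N4, N1, and the chlorine stands para to C6 on that ring. The partner is a three-membered ring: C3 and C5, each with one hydrogen, are joined by the double bond, and a methylene group bridges them.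

Now read the right side. N1 is bonded to C3, and C6 is bonded to C5. So each end of the chain has taken one carbon of the double bond. C6, N4, N1, C3 and C5 make a five-membered ring, and that ring shares C3 and C5 with the three-membered ring, which still holds the methylene group. Two bonds form, C6-C5 and N1-C3, in the same step. C6 now carries its hydrogen, its aryl group, N4 and C5, and the formal charges are gone from the drawing. At the saddle point the reacting atoms form a ring of five atoms.

How high is that saddle point, and how far does its height depend on the surroundings? No structure was relaxed in a solvent: each number there rests on single points at the gas-phase geometries and is set against the gas phase; energies are electronic, at B3LYP-D3(BJ)/def2-SVP, the barrier counted from the complex of the two partners; 0.5 kcal/mol or less counts as about the same. For this ring closure the calculation gives a barrier of 11.1 kcal/mol in the gas phase. The conductor-like model raises the barrier by 0.2 kcal/mol in acetonitrile and raises it by 0.2 kcal/mol in toluene: both count as about the same as in the gas phase. SMD raises the barrier by 0.1 kcal/mol in acetonitrile and raises it by 0.2 kcal/mol in toluene: both count as about the same as in the gas phase. For each solvent the two continuum models, the conductor-like one and SMD, give barriers within 0.5 kcal/mol of each other. Charges are IAO charges. The labelled atoms are C6, N4 and N1 of the diazo chain and the ring carbons C3 and C5; at them C6-C5 and N1-C3 form, C6-N4 drops to a single bond, C5-C3 drops to a single bond, and N1-N4 is drawn double on both sides. At the transition state the labelled atoms bear 0.14 e less charge, signs aside, than at the reactant end of the path. In every 100 steps computed alike whose labelled atoms bear over 0.10 e less charge, signs aside, at the transition state, acetonitrile in the conductor-like model lowers the barrier in 31, raises it in 32 and leaves it about the same in 37: this step belongs to the 37 with about the same barrier; in SMD acetonitrile leaves this step's barrier about the same.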